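`C[C:6]1=[N+:4]([O-:8])CCC1.COCC[C:3]#[CH:5]`

Both reactions start from the same nitrone, `C[C:6]1=[N+:4]([O-:8])CCC1`, in which C6 carries a methyl group, N4 carries O8, and C6 and N4 stand together in a five-membered ring. Its partner is a terminal alkyne, with a hydrogen on C5 and a chain on C3. In the methoxymethyl member, `COCC[C:3]#[CH:5]`, the chain on C3 has two carbons, and the ether oxygen stands on the second of them. In the trifluoromethoxy member, `FC(F)(F)OC[C:3]#[CH:5]`, C3 carries a single methylene group, and the trifluoromethoxy group stands on that carbon. The varied group therefore sits beyond an atom that gains a bond, and never on a reacting atom itself. Two bonds form, C6-C5 and O8-C3, while C6-N4 drops to a single bond and C5-C3 goes from triple to double as drawn. The forecaster reasoned that the filled orbital of the nitrone and the empty orbital of the alkyne would control the barrier. It reasoned that any pull of electron density out of the alkyne should lower that empty orbital and with it the barrier. The trifluoromethoxy group was thought to be a strong inductive acceptor whose pull would be felt directly at the triple bond. The methoxymethyl chain was expected to have only a faint influence on the alkyne. The forecaster expected the trifluoromethoxy member to have the lower barrier, and it guessed a size for the gap from the inductive activation through one methylene. What follows is electronic energy at ωB97M-V/def2-TZVP on geometries from B3LYP-D3(BJ)/def2-SVP in the gas phase, with each barrier counted from the complex of the two partners, wherever nothing else is named. As to the direction of the effect, the blind forecast that the trifluoromethoxy member would have the lower barrier holds: the barrier in electronic energy above the complex of the two partners at ωB97M-V/def2-TZVP//B3LYP-D3(BJ)/def2-SVP in the gas phase for the trifluoromethoxy member, 17.9 kcal/mol, is lower than that for the methoxymethyl member, 22.0 kcal/mol. The blind forecast of 1.5 kcal/mol for the gap by which the trifluoromethoxy member would lie below the other, both barriers taken in electronic energy above the complex of the two partners at ωB97M-V/def2-TZVP//B3LYP-D3(BJ)/def2-SVP in the gas phase, came out 2.6 kcal/mol too small. The calculation finds that the barrier in electronic energy above the complex of the two partners at ωB97M-V/def2-TZVP//B3LYP-D3(BJ)/def2-SVP in the gas phase of the trifluoromethoxy member lies 4.1 kcal/mol below that of the methoxymethyl member. At the transition state of each member the reacting atoms form a ring of five atoms. The chain stands on C3, and O8-C3 is the bond to ask about next. The bond orders are of Wiberg's kind, in the IAO basis, at B3LYP-D3(BJ)/def2-SVP. The two members are about the same in the O8-C3 distance, the share of its change in bond order that C6-C5 has made and the share of its change in bond order that O8-C3 has made, all at the transition state. The other new bond, C6-C5, closes on the terminal carbon C5. The methoxymethyl member has C6-C5 at 2.17 Å and O8-C3 at 2.12 Å at the transition state of the methoxymethyl member. The trifluoromethoxy member has C6-C5 at 2.14 Å and O8-C3 at 2.13 Å at the transition state of the trifluoromethoxy member. On the position along the path, the transition state is early in both members. The step ends at the bicyclic products, `COCCC1=C[C@@]2(C)CCCN2O1` for the methoxymethyl member and `C[C@]12C=C(COC(F)(F)F)ON1CCC2` for the trifluoromethoxy member. The reaction energy in electronic energy between the minima at the two ends of the path at ωB97M-V/def2-TZVP//B3LYP-D3(BJ)/def2-SVP in the gas phase for the trifluoromethoxy member, -42.1 kcal/mol, is lower than that for the methoxymethyl member, -39.5 kcal/mol. One more pair of barriers remains. The methoxymethyl member has a 19.7 kcal/mol barrier in electronic energy above the complex of the two partners at B3LYP-D3(BJ)/def2-SVP in the gas phase for the methoxymethyl member. The trifluoromethoxy member shows a 15.0 kcal/mol barrier in electronic energy above the complex of the two partners at B3LYP-D3(BJ)/def2-SVP in the gas phase for the trifluoromethoxy member.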